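`C[C:5]1(C)[CH:2]=[CH:7][CH:1]=[CH:4][S:6]1`

Student: If the hydrogen on C2 of `C[C:5]1(C)[CH:2]=[CH:7][CH:1]=[CH:4][S:6]1` is replaced by an ethoxy group, giving `CCO[C:2]1=[CH:7][CH:1]=[CH:4][S:6][C:5]1(C)C`, what happens to the barrier of the ring opening?

Tutor: Let us begin with what the drawings tell us. Both molecules are six-membered rings. Going round, each ring runs from S6 to C5, C2, C7, C1 and C4, and back to S6. C5 carries two methyl groups in both. The ethoxy member opens like this: `CCO[C:2]1=[CH:7][CH:1]=[CH:4][S:6][C:5]1(C)C>>CCO[C:2](/[CH:7]=[CH:1]\[CH:4]=[S:6])=[C:5](C)C`. The step of the hydrogen member is drawn as `C[C:5]1(C)[CH:2]=[CH:7][CH:1]=[CH:4][S:6]1>>C[C:5](C)=[CH:2]/[CH:7]=[CH:1]\[CH:4]=[S:6]`. In each, S6-C5 breaks and the ring becomes an open chain. S6-C4 rises to a double bond, C5-C2 rises to a double bond and C7-C1 rises to a double bond, while C2-C7 drops to a single bond and C1-C4 drops to a single bond.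

The group we changed sits on C2. That atom keeps all its neighbours, and it stands right next to C5, the carbon that loses its bond to sulfur. That leaves some questions open. Does the barrier change, and in which direction? What happens around the breaking bond at the transition state? Where does each step end?

We need an energy scale for the first question. Energies are given in electronic energy at ωB97M-V/def2-TZVP//B3LYP-D3(BJ)/def2-SVP in the gas phase and a barrier is counted from the reactant at its lowest located minimum, unless something else is named. For these two rings, going from the hydrogen member to the ethoxy member raises the barrier in electronic energy above the reactant at its lowest located minimum at ωB97M-V/def2-TZVP//B3LYP-D3(BJ)/def2-SVP in the gas phase by 5.3 kcal/mol, from 30.9 kcal/mol to 36.2 kcal/mol.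

Next, look at each transition state. By bond order is meant the Wiberg bond order in the IAO basis, by charge the IAO charge, at B3LYP-D3(BJ)/def2-SVP. As for its position along the path, the transition state is late in both members. Begin with the bond that breaks, S6-C5, and the sulfur atom at its end. The two members are about the same in the S6-C5 distance and the charge on S6, all at the transition state. Now take the carbon end of that bond, C5, the neighbour of C2: the charge on C5 at the transition state of the hydrogen member, 0.13 e, is more positive than that at the transition state of the ethoxy member, 0.09 e.

Then turn to the end of the step. How do the products compare with their reactants? The reaction energy in electronic energy between the reactant and the product, each at its lowest located minimum at ωB97M-V/def2-TZVP//B3LYP-D3(BJ)/def2-SVP in the gas phase for the hydrogen member, 17.2 kcal/mol, is lower than that for the ethoxy member, 23.4 kcal/mol.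

Finally, here is a second pair of barriers to set beside the first: the barrier in electronic energy above the reactant at its lowest located minimum at B3LYP-D3(BJ)/def2-SVP in the gas phase for the hydrogen member, 22.6 kcal/mol, is lower than that for the ethoxy member, 27.1 kcal/mol.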